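On seeing `N[C:4]1=[N:3][C:8](=O)[CH2:6]1` beside `N[C:4]([N+:3]#[C:8][O-])=[CH2:6]`, the forecaster thought of a small ring that opens into a chain. The forecaster pictured the electrons shifting round the ring while the breaking bond stretches.

What can be read off the drawings? The reactant is a ring of four atoms: C4, N3, C8 and C6. C4 bears an amino group, C8 bears an oxygen atom, and C6 is a methylene carbon. In the product the C6-C8 bond is lost and the atoms form an open chain. C4-C6 rises to a double bond, N3-C8 rises to a triple bond as drawn, and C4-N3 drops to a single bond, as does the bond from C8 to oxygen.

How high did the forecaster expect the barrier to be? The forecaster reasoned that breaking a carbon-carbon single bond in a ring of this size would cost energy within limits. It reasoned that the amino group should push electron density toward C4, and that the oxygen atom should take up the electrons released by the breaking bond. Both groups were expected to bring the barrier down.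

How was the saddle point expected to look? The forecaster expected the breaking bond to be stretched beyond a normal single-bond length, with the ring still recognisable. It reasoned that the reorganisation around N3 and C8 would be advanced at that stretch, so it expected a central transition state.

The RGD1 data set reports no path followed from this saddle point at a DFT level; it assigned the saddle point to this reaction with a trained classifier. The saddle point and the energies are the set's: electronic energies at B3LYP-D3/TZVP in the gas phase, each side as the set optimised it. Ours, at B3LYP-D3(BJ)/def2-SVP on the set's geometries, are the bond orders (Wiberg, IAO basis) and the IAO charges. The direction told here is the opposite of the one that the set lists, and the barrier at the set's level is counted from the set's own energies of the saddle point and of the side told here as the reactant.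

How long is the breaking bond? The optimised saddle point has a C6-C8 distance of 2.07 Å at the transition state. On that distance, the forecast of 2.05 Å for C6-C8 is 0.02 Å shorter than the calculated value and counts as a hit.

What do the bond orders around the ring of four reacting atoms say? The calculation finds C6-C8 with a bond order of 0.41, N3-C8 with a bond order of 1.43 and C4-C6 with a bond order of 1.26. The remaining ring bond is C4-N3 with a bond order of 1.21. As a share, C6-C8 stands at 55% of its change in bond order. The blind forecast that the transition state would be central holds: the transition state is central.

What lies on the two sides in energy? The ring opening comes with a -8.2 kcal/mol reaction energy. The way back has a reverse barrier above the product that comes to 28.6 kcal/mol.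

How high is the climb itself? The computed energies give a barrier of 20.4 kcal/mol above the reactant. Against this number, the blind forecast of 28.0 kcal/mol for the barrier lies 7.6 kcal/mol over the calculated value.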